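In `C[CH:4](C)[C:8](=O)CN` the carbonyl carbon C8 has three neighbours: the carbonyl oxygen, a methylene group bearing an amino group, and C4, the methine carbon of an isopropyl group. C4 thus carries two methyl groups and one hydrogen. The partner `[NH:5]=[O:7]` is a very small molecule of three atoms, in which N5 bears one hydrogen and is doubly bonded to O7. In the product `C[CH:4](C)[NH:5][O:7][C:8](=O)CN` a chain runs from C4 through N5 and O7 to C8. The isopropyl group now stands on N5, and C8 is bonded to O7. The carbonyl oxygen and the methylene group stay on C8, and N5 and C4 each keep their hydrogen. Reading one drawing against the other, two bonds form, C4-N5 and C8-O7, and one breaks, C4-C8. N5-O7 drops to a single bond. So C8 exchanges C4 for O7, and C4 ends up on N5. All of these changes belong to the same step, and at its saddle point the reacting atoms C4, N5, O7 and C8 form a ring of four atoms.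

The saddle point and the minima on both sides were optimised at B3LYP-D3(BJ)/def2-SVP in the gas phase. Every other level named here is a single-point energy on those optimised structures. How high is the barrier of this four-atom exchange at the level of the optimisation? What do the other levels give for this same saddle point, and how far does each stand from the first value?

Barriers are counted from the separated molecules; unless something else is named they are given in electronic energy, in the gas phase, at B3LYP-D3(BJ)/def2-SVP. The step has a barrier in electronic energy above the separated molecules at B3LYP-D3(BJ)/def2-SVP in the gas phase that comes to 59.5 kcal/mol. Taking the other levels one functional after another, the calculation gives a barrier in electronic energy above the separated molecules at B3LYP/def2-SVP//B3LYP-D3(BJ)/def2-SVP in the gas phase that comes to 65.5 kcal/mol. Next comes a barrier in electronic energy above the separated molecules at M06-2X/def2-TZVP//B3LYP-D3(BJ)/def2-SVP in the gas phase that comes to 67.7 kcal/mol. The third single-point level yields a barrier in electronic energy above the separated molecules at ωB97M-V/def2-TZVP//B3LYP-D3(BJ)/def2-SVP in the gas phase that comes to 68.5 kcal/mol.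

Now the shifts, level by level, in the same order. Set against B3LYP-D3(BJ)/def2-SVP, B3LYP/def2-SVP//B3LYP-D3(BJ)/def2-SVP raises the barrier, counted from the separated molecules, by 6.0 kcal/mol, both in electronic energy in the gas phase. For the next level, set against B3LYP-D3(BJ)/def2-SVP, M06-2X/def2-TZVP//B3LYP-D3(BJ)/def2-SVP raises the barrier, counted from the separated molecules, by 8.3 kcal/mol, both in electronic energy in the gas phase. For the remaining level, set against B3LYP-D3(BJ)/def2-SVP, ωB97M-V/def2-TZVP//B3LYP-D3(BJ)/def2-SVP raises the barrier, counted from the separated molecules, by 9.0 kcal/mol, both in electronic energy in the gas phase.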